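`CC(C)(C)[SiH2:8][CH2:7]/[CH:4]=[CH:6]/C>>CC(C)(C)[SiH2:8][C@@H:6](C)[CH:4]=[CH2:7]`

`C/[CH:6]=[CH:4]/[CH2:7][SiH2:8]c1ccc([N+](=O)[O-])cc1>>C[C@H:6]([CH:4]=[CH2:7])[SiH2:8]c1ccc([N+](=O)[O-])cc1`

As drawn, from left to right, either reaction is a 1,3-silyl shift of an allylsilane.

Same in both: a four-carbon chain is attached to silicon Si8 through its methylene carbon C7. Next along the chain, C4 and C6 share the trans double bond, and C6 carries a methyl group. Si8 also holds two hydrogens, and these stay in place. The reacting atoms are Si8, C7, C4 and C6 in both the tert-butyl member and the 4-nitrophenyl member.

Bond changes for both: Si8-C6 forms and Si8-C7 breaks, moving silicon to the opposite end of the three-carbon allyl unit. C4-C6 drops to a single bond and C7-C4 rises to a double bond.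

The one change is the remaining substituent on Si8. In the tert-butyl member it is a tert-butyl group, bonded through its quaternary carbon. In the 4-nitrophenyl member it is a benzene ring bonded through a ring carbon, with a nitro group para to that carbon. Either way, the group sits directly on Si8, the atom where one bond forms and one breaks.

Products: C6 holds Si8, its methyl group and a hydrogen, making it a stereocentre, and C4 and C7 make up a terminal vinyl group. Each product is again an allylsilane, with its silicon substituent unchanged.

Electronic energy and the gas phase hold for every barrier here; the geometries come from B3LYP-D3(BJ)/def2-SVP for both levels; a barrier means, for both members, the height above the reactant at its lowest located minimum; gaps of 1.0 kcal/mol or less are left uncalled.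

At B3LYP/def2-SVP one finds a barrier of 50.9 kcal/mol for the tert-butyl member and of 49.0 kcal/mol for the 4-nitrophenyl member; the 4-nitrophenyl member's is the lower by 1.9 kcal/mol.

At B3LYP-D3(BJ)/def2-SVP the barrier is 49.7 kcal/mol for the tert-butyl member and 48.8 kcal/mol for the 4-nitrophenyl member; the gap, 0.9 kcal/mol, is too close to call.

The change from B3LYP/def2-SVP to B3LYP-D3(BJ)/def2-SVP moves the tert-butyl member's barrier by -1.2 kcal/mol and the 4-nitrophenyl member's by -0.2 kcal/mol; the 4-nitrophenyl member's barrier less the tert-butyl member's makes a gap of -1.9 kcal/mol before the change and of -0.9 kcal/mol after, a move of 1.0 kcal/mol.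

For the 245 pairs counted in this class, which 186 reactions make up, by size, the median move is 2.0 kcal/mol for a barrier and 0.4 kcal/mol for a gap, and eight gaps of ten move by 0.8 kcal/mol or less; among the 158 pairs with a called gap at B3LYP/def2-SVP the order is the same at B3LYP-D3(BJ)/def2-SVP for 145, the other way round for none and too close to call for 13; this pair is one of those counted.

When a further pair of the class is taken up, carry the gap over from B3LYP/def2-SVP to B3LYP-D3(BJ)/def2-SVP unchanged and allow 0.8 kcal/mol, which covers eight cases of ten; a barrier by itself moves by 2.0 kcal/mol in the median, at least twice as far as a gap (0.4 kcal/mol); none of these numbers says how accurate either level is.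

The gap of this pair moves by 1.0 kcal/mol, which lies beyond the 0.8 kcal/mol of eight in ten; the 4-nitrophenyl member has the lower barrier at B3LYP/def2-SVP; at B3LYP-D3(BJ)/def2-SVP the two are too close to call.

How often such an estimate holds was counted on some computed cases of the class; for further cases it may hold less often.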